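Question: for the step `[H]/[O+]=C(/[C-:7]=[NH2+])[N:4]([CH:8]=C)[CH2-:1]>>C=[CH:8]/[C:7](N)=C(/O)[N:4]=[CH2:1]`, follow the changing bonds along the path and say where the transition state lies and how high it is.

The answer begins with the ring in which the bonds change. It has four atoms. Three of them carry labels: N4, C8 and C7. The fourth is the unlabelled carbon that bears the protonated oxygen; it is bonded to both N4 and C7 in the reactant and in the product alike. In the reactant `[H]/[O+]=C(/[C-:7]=[NH2+])[N:4]([CH:8]=C)[CH2-:1]`, N4 holds three carbon neighbours: that central carbon, the methylene carbon C1 with its formal negative charge, and C8, the inner carbon of a vinyl group. C7 is drawn with a formal negative charge and a double bond to a positively charged nitrogen. In the product `C=[CH:8]/[C:7](N)=C(/O)[N:4]=[CH2:1]` all formal charges are gone, and the vinyl group stands on C7.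

Reading one drawing against the other gives the list of changes. C7-C8 forms. C8-N4 breaks. C1-N4, drawn single in the reactant, rises to a double bond. The vinyl group thus moves from nitrogen to the neighbouring position but one, across the central carbon, and the four atoms named above close the ring through which it travels.

Three things are open. Where on the path does the transition state lie? How do the two bonds at C8 stand relative to each other at that point? How high is the barrier?

Two conventions come in before any value. On the bonding side, bond orders are Wiberg bond orders in the IAO basis and charges are IAO charges. On the energy side, the level is B3LYP-D3(BJ)/def2-SVP in the gas phase and the energies are given in electronic energy, unless something else is named; a barrier is counted from the minimum at the reactant end of the path.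

Now the walk from the reactant end. The thing to look at is C8, held by N4 on one side and facing C7 on the other. The calculation gives that at 25% of the stretch of the path in which the bonds change the electronic energy at B3LYP-D3(BJ)/def2-SVP in the gas phase is 16.2 kcal/mol above the minimum at the reactant end of the path, with C7-C8 at 2.19 Å (bond order 0.24), C8-N4 at 1.48 Å (0.91).

Next comes the location of the saddle point. According to the calculation, the transition state lies at 41% of the stretch of the path in which the bonds change. As for its character, judged by how far the bond changes have come, the transition state is early. For the two bonds at C8 the calculation finds that at the transition state, C8-N4 is less advanced than C7-C8.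

Beyond the saddle point the same pair of distances is the thing to watch, and the energy with them. The calculation gives that at 50% of the stretch of the path in which the bonds change the electronic energy at B3LYP-D3(BJ)/def2-SVP in the gas phase is 16.9 kcal/mol above the minimum at the reactant end of the path, with C7-C8 at 1.72 Å (bond order 0.79), C8-N4 at 1.68 Å (0.57).

Does an intermediate interrupt the transfer of the vinyl group? The calculation finds that the path runs in one stage.

What remains is the height of the barrier. For the path itself the calculation gives a barrier of 21.5 kcal/mol in electronic energy above the minimum at the reactant end of the path at B3LYP-D3(BJ)/def2-SVP in the gas phase. A single-point energy on the same geometries gives a barrier of 21.0 kcal/mol in electronic energy above the minimum at the reactant end of the path at ωB97M-V/def2-TZVP//B3LYP-D3(BJ)/def2-SVP in the gas phase.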